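Let us start with what the forecaster had in front of it: the structures, the bonds that change, the level, the medium and the question, and no number from the calculation. We write the step on the board as `CC(=O)[N-:2][N+:8](C)=[CH2:4].C/[CH:6]=[CH:7]\OC(F)(F)F>>CC(=O)[N:2]1[N:8](C)[CH2:4][C@@H:7](OC(F)(F)F)[C@H:6]1C`. As drawn, from left to right, this step is a 1,3-dipolar cycloaddition of an azomethine imine to an alkene. Partner A is `[CH2:4]=[N+:8](C)[N-:2]C(C)=O`, which bears N2, C4 and N8, and partner B is `C/[CH:6]=[CH:7]\OC(F)(F)F`, which bears C6 and C7. Reading the drawing, N2 carries the acetyl group and the negative charge, N8 carries a methyl group and the positive charge, and C4 is a methylene end joined to N8 by a double bond. On the alkene, C6 carries a methyl group and C7 carries the oxygen of the trifluoromethoxy group. Two bonds form, C4-C7 and N2-C6. C4-N8 drops to a single bond and C7-C6 drops to a single bond. The drawn product holds a five-membered ring with two neighbouring nitrogens.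

Now we follow the forecaster through this drawing. The forecaster thought C4 would be the electrophilic end of the dipole and N2 the nucleophilic end. It reasoned that the oxygen on C7 would normally make C6 the nucleophilic carbon. It argued that the trifluoromethyl group would drain the donating power of that oxygen and leave the alkene only weakly polarized. The forecaster judged that the pairing as drawn would not follow the strongest charge control. It reasoned that C4 would be the most reactive site, so that C4-C7 should sit somewhat further along. It thought N2-C6 would stay somewhat behind, because the lone pair of N2 would be delocalized into the acetyl group and the methyl group on C6 would get in the way. The forecaster inferred the height of the barrier from the weakly activated alkene and the mismatched polarity. The forecaster reasoned that no bond would break outright and that both new bonds would still be long at the transition state. It concluded that the transition state would be central.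

Now the calculation, beginning with the separate partners. We mark on the board the HOMO of partner A at -6.3 eV at B3LYP-D3(BJ)/def2-SVP and the LUMO of partner A at -1.6 eV at B3LYP-D3(BJ)/def2-SVP. Beside them go the HOMO of partner B at -7.0 eV at B3LYP-D3(BJ)/def2-SVP and the LUMO of partner B at 0.2 eV at B3LYP-D3(BJ)/def2-SVP. Across the pair, the gap from the HOMO of partner A to the LUMO of partner B at B3LYP-D3(BJ)/def2-SVP, 6.4 eV, is larger than the gap from the HOMO of partner B to the LUMO of partner A at B3LYP-D3(BJ)/def2-SVP, 5.5 eV.

Then we turn to the endo transition state. The optimised structure has a C4-C7 distance of 2.11 Å at the transition state. The forecast of 2.20 Å for C4-C7 turned out 0.09 Å too long, which counts as a hit. The path ends with a C4-C7 distance of 1.53 Å at the product end of the path. Now the other new bond. The same structure carries an N2-C6 distance of 2.38 Å at the transition state. The forecast of 2.42 Å for N2-C6 turned out 0.04 Å too long, which counts as a hit. In the finished ring we reach an N2-C6 distance of 1.48 Å at the product end of the path.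

How far has each bond come at that point? The charges are IAO charges and the bond orders are of Wiberg's kind, in the IAO basis, at B3LYP-D3(BJ)/def2-SVP. The two forming bonds show a bond order of 0.42 for C4-C7 at the transition state and a bond order of 0.25 for N2-C6. The two old double bonds show a bond order of 1.36 for C4-N8 and a bond order of 1.49 for C7-C6. C4-C7 has made 42% of its change in bond order, and N2-C6 has made 27% of its change in bond order. On average the two forming bonds stand at 34% of their change in bond order. Alongside this stands a synchronicity of 0.77 at the transition state. Along the path the bonds change in one stage. The blind forecast that the transition state would be central does not hold: the transition state is early.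

Now the energies. Unless something else is named, barriers are counted from the separated molecules and given in electronic energy, in the gas phase, at ωB97X-D/def2-TZVP//B3LYP-D3(BJ)/def2-SVP. Between the two ends of the step the calculation has a reaction energy of -45.2 kcal/mol in electronic energy between the separate, relaxed molecules of the two sides at ωB97X-D/def2-TZVP//B3LYP-D3(BJ)/def2-SVP in the gas phase. And how high is the pass? On the geometries optimised at B3LYP-D3(BJ)/def2-SVP, the saddle point's and those of the minima on both sides, the barrier in electronic energy above the separated molecules in the gas phase comes to 7.5 kcal/mol at B3LYP-D3(BJ)/def2-SVP, 12.1 kcal/mol at B3LYP-D3(BJ)/def2-TZVP, 10.5 kcal/mol at M06-2X/6-311+G(d,p), 10.4 kcal/mol at PBE0-D3(BJ)/def2-TZVP and 13.8 kcal/mol at ωB97X-D/def2-TZVP. The blind forecast of 17.0 kcal/mol for the barrier in electronic energy above the separated molecules at ωB97X-D/def2-TZVP//B3LYP-D3(BJ)/def2-SVP in the gas phase turned out 3.2 kcal/mol too high.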